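A: Start from `C[CH:8]([NH2:6])[CH2:4]O[CH:2]=[CH2:7]`. N6 is a primary amine nitrogen and carries H6. It sits on C8, which also bears a methyl group and the methylene carbon C4. C4 is bonded to the ether oxygen, and that oxygen holds the vinyl group, C2 next to oxygen and C7 as the terminal methylene end.

B: And the products?

A: `[H]/[N:6]=[CH:8]\C` and `O1[CH:2]([CH3:7])[CH2:4]1`. The imine keeps N6, C8 and the methyl group. The second product is a ring of three atoms as drawn: the oxygen, C2 and C4, with C7 as a methyl group on C2.

B: Then name the bonds that change.

A: H6-N6 breaks and C7-H6 forms, so the hydrogen passes from nitrogen to the vinyl terminus. C4-C8 breaks, which separates the two fragments. C2-C4 forms, and that closes the small ring. C8-N6 rises to a double bond. C2-C7 drops to a single bond.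

B: How are the reacting atoms arranged at the saddle point?

A: H6, N6, C8, C4, C2 and C7 form a ring of six atoms there.

B: Two bonds broken, two made, and a three-membered product. How high is the barrier, and does the number depend on the level chosen?

A: The convention comes before any number: barriers are counted from the minimum at the reactant end of the path; unless something else is named they are given in electronic energy, in the gas phase, at B3LYP-D3(BJ)/def2-SVP. The saddle point and the minima on both sides were optimised at that level, and every other level is a single point on those geometries.

B: Then the geometry's own level to begin with.

A: For this step the calculation finds a barrier of 79.7 kcal/mol in electronic energy above the minimum at the reactant end of the path at B3LYP-D3(BJ)/def2-SVP in the gas phase. Across the step it has a reaction energy of 21.7 kcal/mol in electronic energy between the minima at the two ends of the path at B3LYP-D3(BJ)/def2-SVP in the gas phase.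

B: Next the level with the same name minus the dispersion term. What does it give?

A: There the step has a barrier of 80.3 kcal/mol in electronic energy above the minimum at the reactant end of the path at B3LYP/def2-SVP//B3LYP-D3(BJ)/def2-SVP in the gas phase. As for the shift, set against B3LYP-D3(BJ)/def2-SVP, B3LYP/def2-SVP//B3LYP-D3(BJ)/def2-SVP moves the barrier, counted from the minimum at the reactant end of the path, by 0.6 kcal/mol, which counts as about the same, both in electronic energy in the gas phase. The end points are separated by a reaction energy of 19.2 kcal/mol in electronic energy between the minima at the two ends of the path at B3LYP/def2-SVP//B3LYP-D3(BJ)/def2-SVP in the gas phase.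

B: And the remaining level?

A: Its single points yield a barrier of 85.4 kcal/mol in electronic energy above the minimum at the reactant end of the path at ωB97M-V/def2-TZVP//B3LYP-D3(BJ)/def2-SVP in the gas phase, with a reaction energy of 18.9 kcal/mol in electronic energy between the minima at the two ends of the path at ωB97M-V/def2-TZVP//B3LYP-D3(BJ)/def2-SVP in the gas phase.

B: What is the shift against the geometry's own level?

A: Set against B3LYP-D3(BJ)/def2-SVP, ωB97M-V/def2-TZVP//B3LYP-D3(BJ)/def2-SVP raises the barrier, counted from the minimum at the reactant end of the path, by 5.7 kcal/mol, both in electronic energy in the gas phase.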